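The ring of `CO[C:7]1=[C:9](C2OCCO2)[CH2:3][N:6]=[N:1][CH2:8]1` carries its two substituents on neighbouring carbons: a methoxy group on C7 and a dioxolane ring, joined through its acetal carbon, on C9. C7 and C9 share the ring's carbon-carbon double bond. Each has a methylene neighbour in the ring, C8 on C7 and C3 on C9. The two methylene carbons hold the nitrogen pair: C3 is bonded to N6, C8 to N1, and N1 is doubly bonded to N6. The ring is six-membered, and neither nitrogen bears a substituent.

The reaction as drawn is `CO[C:7]1=[C:9](C2OCCO2)[CH2:3][N:6]=[N:1][CH2:8]1>>CO[C:7]([C:9](C1OCCO1)=[CH2:3])=[CH2:8].[N:6]#[N:1]`. The step drawn here, read from left to right, is a retro-Diels-Alder loss of dinitrogen from a 3,6-dihydropyridazine to a diene. Two bonds break, C3-N6 and C8-N1. C3-C9 and C7-C8 rise to double bonds, C9-C7 drops to a single bond, and N1-N6 becomes the triple bond of dinitrogen. The methoxy group and the dioxolane ring stay on C7 and C9 in the diene.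

How high is the saddle point on the way between these structures, and how far does that number differ from level to level? What separates the two sides of the reaction at each level? The saddle point and the minima on both sides were optimised at B3LYP-D3(BJ)/def2-SVP, and every other level named here is a single point on those geometries. What follows is electronic energy at B3LYP-D3(BJ)/def2-SVP in the gas phase wherever nothing else is named, with each barrier counted from the reactant at its lowest located minimum.

The shifts come before the barriers themselves, with the levels taken by name. To begin, going from B3LYP-D3(BJ)/def2-SVP to M06-2X/6-31G(d)//B3LYP-D3(BJ)/def2-SVP, in electronic energy in the gas phase, raises the barrier, counted from the reactant at its lowest located minimum, by 3.0 kcal/mol. With the basis set changed, going from B3LYP-D3(BJ)/def2-SVP to M06-2X/def2-TZVP//B3LYP-D3(BJ)/def2-SVP, in electronic energy in the gas phase, raises the barrier, counted from the reactant at its lowest located minimum, by 2.3 kcal/mol. For the next name in the series, going from B3LYP-D3(BJ)/def2-SVP to PBE0-D3(BJ)/def2-SVP//B3LYP-D3(BJ)/def2-SVP, in electronic energy in the gas phase, raises the barrier, counted from the reactant at its lowest located minimum, by 4.0 kcal/mol. With its basis set changed in turn, going from B3LYP-D3(BJ)/def2-SVP to PBE0-D3(BJ)/def2-TZVP//B3LYP-D3(BJ)/def2-SVP, in electronic energy in the gas phase, raises the barrier, counted from the reactant at its lowest located minimum, by 2.6 kcal/mol. Finally, going from B3LYP-D3(BJ)/def2-SVP to ωB97X-D/6-311+G(d,p)//B3LYP-D3(BJ)/def2-SVP, in electronic energy in the gas phase, raises the barrier, counted from the reactant at its lowest located minimum, by 4.2 kcal/mol.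

Now the barriers themselves, in the same order of levels, with the level of the geometries at the head. On the geometries optimised at B3LYP-D3(BJ)/def2-SVP, the saddle point's and those of the minima on both sides, the barrier in electronic energy above the reactant at its lowest located minimum in the gas phase comes to 10.2 kcal/mol at B3LYP-D3(BJ)/def2-SVP, 13.2 kcal/mol at M06-2X/6-31G(d), 12.6 kcal/mol at M06-2X/def2-TZVP, 14.3 kcal/mol at PBE0-D3(BJ)/def2-SVP, 12.9 kcal/mol at PBE0-D3(BJ)/def2-TZVP and 14.4 kcal/mol at ωB97X-D/6-311+G(d,p).

Now the reaction energies, with dinitrogen gone and the products counted as separate molecules. The step from `COC1=C(C2OCCO2)CN=NC1` to the diene `C=C(OC)C(=C)C1OCCO1` and `N#N` carries a reaction energy in electronic energy between the separate, relaxed molecules of the two sides at B3LYP-D3(BJ)/def2-SVP in the gas phase that comes to -33.9 kcal/mol. Its counterparts in the same order of levels are a reaction energy in electronic energy between the separate, relaxed molecules of the two sides at M06-2X/6-31G(d)//B3LYP-D3(BJ)/def2-SVP in the gas phase that comes to -35.1 kcal/mol and a reaction energy in electronic energy between the separate, relaxed molecules of the two sides at M06-2X/def2-TZVP//B3LYP-D3(BJ)/def2-SVP in the gas phase that comes to -40.7 kcal/mol. The series goes on with a reaction energy in electronic energy between the separate, relaxed molecules of the two sides at PBE0-D3(BJ)/def2-SVP//B3LYP-D3(BJ)/def2-SVP in the gas phase that comes to -26.1 kcal/mol and a reaction energy in electronic energy between the separate, relaxed molecules of the two sides at PBE0-D3(BJ)/def2-TZVP//B3LYP-D3(BJ)/def2-SVP in the gas phase that comes to -29.7 kcal/mol. It closes with a reaction energy in electronic energy between the separate, relaxed molecules of the two sides at ωB97X-D/6-311+G(d,p)//B3LYP-D3(BJ)/def2-SVP in the gas phase that comes to -35.5 kcal/mol.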